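`N#C[C:6]1(C#N)[CH2:2][N:1]1c1ccc(-c2ncco2)cc1`

The bonds that change are C6-C2, which has to break, and N1-C2, in the reaction `N#C[C:6]1(C#N)[CH2:2][N:1]1c1ccc(-c2ncco2)cc1>>N#C[C-:6](C#N)[N+:1](c1ccc(-c2ncco2)cc1)=[CH2:2]`. The step drawn here, read from left to right, is a ring opening of an aziridine to an azomethine ylide. The reactant holds a three-membered ring of one nitrogen and two carbons: N1, the methylene carbon C2 and the fully substituted carbon C6. C2 carries two hydrogens, and its two remaining bonds go to N1 and C6. C6 bears two cyano groups beside its ring bonds to N1 and C2, and it carries no hydrogen. N1 also carries no hydrogen; its three neighbours are C2, C6 and a carbon of a benzene ring. That benzene ring has a second substituent at the position opposite N1: an oxazole, a five-membered ring of one oxygen, one nitrogen and three carbons, joined through the carbon that lies between its oxygen and its nitrogen. The two other carbons of the oxazole carry one hydrogen each. C6-C2 breaks, so the three-membered ring opens and leaves an open chain of C2, N1 and C6. No bond forms between atoms that were apart in the reactant. N1-C2 rises to a double bond, which makes C2 a methylene end. N1 now bears a formal positive charge, and C6 a formal negative charge, with its two cyano groups and its single bond to N1 in place. The product is neutral overall, and the aryl group on N1 is drawn unchanged. The geometries come from B3LYP-D3(BJ)/def2-SVP; the barriers, electronic energies in the gas phase, count from the reactant at its lowest located minimum. This step's barrier reads 24.3 kcal/mol at B3LYP-D3(BJ)/def2-SVP and 24.9 kcal/mol at B3LYP-D3(BJ)/def2-TZVP, a move by +0.6 kcal/mol. The class's own record, 57 steps computed alike: a median move of +0.6 kcal/mol, eight of ten from 0.0 kcal/mol to +0.6 kcal/mol: this step lies at the upper edge of that span. What to allow for on a next step of this class computed alike: 0.6 kcal/mol around the barrier at B3LYP-D3(BJ)/def2-SVP with the class's median added, as in eight of ten or more of these steps. For this step the sum is 24.9 kcal/mol and the barrier at B3LYP-D3(BJ)/def2-TZVP 24.9 kcal/mol: 0.0 kcal/mol apart, within the allowance. This step's barrier is better taken from ωB97M-V/def2-TZVP, which on the same geometries gives 32.5 kcal/mol.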